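On both sides of the step every atom keeps its partners: each bond of the start is still there at the end, and the two ends carry one drawing. The question sets `[c:3]1([CH3:5])ccc[cH:2][c:7]1-[c:1]1[cH:6]c(Cl)cc[c:8]1Oc1ccc(cc1C#N)S(Nc1sccn1)(=O)=O`, compound P, beside `S(Nc1nccs1)(c1cc(c([O:10][c:9]2[c:14]([cH:12]c(cc2)OC(F)(F)F)-[c:18]2[n:16]([CH3:15])nc[cH:11]2)cc1)C#N)(=O)=O`, compound Q. Each shows a turn around the bond linking two aromatic rings, through the plane. Alike in both is the frame around the moving bond: a benzene ring carrying an ether oxygen on one side of the axis, and through that oxygen a shared tail, a benzene ring with a cyano group and a sulfonamide that leads to a thiazole ring. What differs at the axis is the partner ring: in compound P, C7 belongs to a second six-membered carbon ring, and in compound Q, C18 belongs to a five-membered ring with a pair of adjacent nitrogen atoms. The source of the structures and energies is OrbMol v2, which is a neural network potential. An answer begins at the flanks of each axis, for these are the atoms that meet when the rings pass through the plane. Of the four atoms beside the axis of compound P, C8 bears an ether oxygen, C6 bears a hydrogen, C3 bears a methyl group and C2 bears a hydrogen. At the transition state C3 of compound P faces C6 and C2 faces C8. The twist of one ring against the other of compound P reads 1° in the transition structure, against about 70° in the form it leaves and about 60° in the form it reaches. Where C3 of compound P passes C6, the nearest approach is H5···H6 at 1.90 Å. The other ring pair is read in the same order, flanks first, then edges, then contacts. Of the four atoms beside the axis of compound Q, N16 bears a methyl group, C11 bears a hydrogen, C9 bears an ether oxygen and C12 bears a hydrogen. Going through the plane brings N16 of compound Q past C12 and C11 past C9. At the saddle point the twist of one ring against the other of compound Q comes to 1°; it is about 50° in the form it leaves and about 55° in the form it reaches. The torsion N16-C18-C14-C9 of compound Q is 180° in the transition state. On the edge where N16 of compound Q faces C12, the closest contact at the transition state is H15···H12 at 2.05 Å. On the edge where C11 of compound Q faces C9, the closest contact at the transition state is H11···O10 at 2.21 Å. C18-C14 of compound Q goes from 1.47 Å in the form it leaves to 1.48 Å in the transition structure and to 1.47 Å in the form it reaches. The angle C18-C14-C12 of compound Q moves from 121° through 123° in the transition state to 121°. The potential approximates ωB97M-V in def2-TZVPD. With the geometry in hand, the energies follow along each path. Gas-phase electronic energy is meant, measured from the starting form. The computation finds a barrier of 14.8 kcal/mol for compound P and a climb of 5.8 kcal/mol to the saddle point for compound Q. Each barrier comes from one starting conformer only. The end of compound P lies at 0.8 kcal/mol against the start, which counts as level. The second minimum of compound Q sits 1.1 kcal/mol above the first. A barrier of 4.7 kcal/mol for the way back of compound Q. Each molecule has a single computed transition state here, and more may exist. The two paths can now be set side by side. Compound P has the higher barrier, 9.0 kcal/mol above that of compound Q. A last look at the drawings finds a chlorine atom on the ring of compound P where compound Q carries a trifluoromethoxy group. The molecules differ in more than the groups next to the axis.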